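What barrier does this ketene and alkyne step have, and what should I allow for on a next step of the same kind?

Start with the groups on the drawing: `O=[C:8]=[C:3](Cl)Cl.CC(C)(C)[C:4]#[CH:5]>>CC(C)(C)[C:4]1=[CH:5][C:3](Cl)(Cl)[C:8]1=O`. In the ketene, C3 carries two chlorines and is double-bonded to C8, which carries the oxygen. In the alkyne, C4 carries a tert-butyl group and C5 carries one hydrogen. As drawn, from left to right, this step is a [2+2] cycloaddition of a ketene with an alkyne to a cyclobutenone.

Two bonds form. C3-C5 is a new bond from the dichlorinated carbon to the hydrogen-bearing alkyne carbon, and C8-C4 is a new bond from the carbonyl carbon to the alkyne carbon with the tert-butyl group. C3-C8 drops to a single bond, and the triple bond C4-C5 drops to a double bond. What is new in `CC(C)(C)[C:4]1=[CH:5][C:3](Cl)(Cl)[C:8]1=O` is a four-membered ring: C8 is now a ring ketone carbon bonded to C3 and C4, C3 is a ring carbon bearing two chlorines, and C4 and C5 are the ring's alkene carbons.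

Counted from the separated molecules: electronic energies, gas phase, geometries from B3LYP-D3(BJ)/def2-SVP throughout. -8.6 kcal/mol: by so much this step's barrier moves from B3LYP/def2-SVP, 18.2 kcal/mol, to B3LYP-D3(BJ)/def2-SVP, 9.6 kcal/mol. In its class 102 steps are computed alike, median move -6.8 kcal/mol; eight of ten are found in the span from -9.3 kcal/mol to -4.7 kcal/mol: this step lies inside that span. The class's median added to the barrier at B3LYP/def2-SVP estimates the barrier at B3LYP-D3(BJ)/def2-SVP for a next step computed alike, 2.5 kcal/mol being the allowance: for eight of ten or more of the counted steps the allowance was enough. This step's own barriers, 18.2 kcal/mol at B3LYP/def2-SVP and 9.6 kcal/mol at B3LYP-D3(BJ)/def2-SVP, differ by 8.6 kcal/mol; the sum comes to 11.4 kcal/mol with the median, 1.8 kcal/mol away: within the allowance. This step is itself among the 102 steps counted.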